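What is joined to what in this step, and which bonds differ between its two sides?

Start with the groups on the reacting atoms in `N#C[C:8]#[N+:4][O-:3].O=C/[CH:2]=[CH:5]/C(F)(F)F>>N#C[C:8]1=[N:4][O:3][C@H:2](C=O)[C@H:5]1C(F)(F)F`. As drawn, from left to right, this step is a 1,3-dipolar cycloaddition of a nitrile oxide to an alkene. On the left stand two molecules. One is a nitrile oxide with a cyano group on its carbon, C8; that carbon is triply bonded to N4, which carries a formal positive charge and is bonded to O3, which carries a formal negative charge. The other is an alkene whose two carbons each carry one hydrogen: C2 bears an aldehyde group and C5 a trifluoromethyl group, and these two groups stand trans across C5-C2. On the right stands one molecule, a five-membered ring of C8, N4, O3, C2 and C5. Two bonds are new: C8-C5 joins the carbon with the cyano group to the carbon with the trifluoromethyl group, and O3-C2 joins the oxygen to the carbon with the aldehyde group. No pair of atoms is parted. C5-C2 drops to a single bond, and C8-N4 is a double bond in the product. The formal charges on N4 and O3 are gone. C2 and C5 are stereocentres as drawn.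

All energies are electronic energies in the gas phase; one set of geometries, optimised at B3LYP-D3(BJ)/def2-SVP, serves both levels; a reaction energy is the difference between the separate, relaxed molecules of the two sides. For this step the calculation gives a reaction energy of -38.4 kcal/mol at B3LYP-D3(BJ)/def2-SVP and of -48.1 kcal/mol at ωB97M-V/def2-TZVP, a shift of -9.7 kcal/mol. In this class, with 1,539 steps counted, the shift has its median at -7.2 kcal/mol; -9.6 kcal/mol to -5.8 kcal/mol holds eight of ten; this step is among those counted and lies under that span. On a further step of the class, its reaction energy at B3LYP-D3(BJ)/def2-SVP less 7.2 kcal/mol stands for the one at ωB97M-V/def2-TZVP; 2.4 kcal/mol is the margin, as far as that span reaches from the median; the margin is on the shift between the two levels alone, not on how accurate either level is. Worked on this step, -38.4 kcal/mol less 7.2 kcal/mol makes -45.6 kcal/mol; the value computed at ωB97M-V/def2-TZVP is -48.1 kcal/mol, a gap of 2.5 kcal/mol, outside the margin.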